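The forecaster thought first of the methoxy group on the alkyne when it saw `COc1ccc([C:4]#[N+:3][O-:2])cc1.CO[C:8]#[CH:6]>>COc1ccc(-[c:4]2[n:3][o:2][c:8](OC)[cH:6]2)cc1`. The step drawn here, read from left to right, is a 1,3-dipolar cycloaddition of a nitrile oxide to an alkyne. Partner A is `COc1ccc([C:4]#[N+:3][O-:2])cc1`, which bears O2, N3 and C4, and partner B is `[CH:6]#[C:8]OC`, which bears C6 and C8.

The drawing can be read atom by atom. C4 carries the para-methoxyphenyl ring and is bonded to N3, and N3 carries O2 with its formal negative charge. In partner B, C6 is the terminal carbon with its hydrogen, and C8 carries the methoxy oxygen. Two bonds form, C4-C6 and O2-C8, and a ring of five atoms closes with C4, N3, O2, C8 and C6 in it.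

The forecaster reasoned that the methoxy group on C8 would push electron density onto C6. It judged C4 to be the electrophilic end of the dipole. It expected the para-methoxyphenyl ring to temper that only mildly. The forecaster pictured the main contact between a filled orbital of partner B with its largest lobe at C6 and an empty orbital of partner A with its largest lobe at C4. That contact should pull C4-C6 in ahead of O2-C8. The forecaster assumed that O2-C8 would stay considerably longer at the transition state. It reasoned that O2 would have to reach the carbon with the donor on it. Positive character developing on C8 should be eased by the methoxy oxygen, and that should let O2-C8 form at a later stage.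

The forecaster argued that the climb from the complex would be eased by a reactive dipole and by an alkyne activated through its donor. It reasoned that a polarity match between the partners would ease the uneven transition state too. It expected the new ring to carry the step strongly downhill. A strongly exothermic step with forming bonds still long should have its transition state early on the path. It guessed figures for both new bonds and for the climb.

Now the optimised structures. The saddle point has a single imaginary frequency of 420i cm-1. In that mode, C4-C6 makes up 74% of the stretching of the two forming bonds in the imaginary mode, and O2-C8 makes up 26% of the stretching of the two forming bonds in the imaginary mode. At the carbon-carbon contact the optimised structure has C4-C6 at 2.18 Å at the transition state. The forecast of 2.18 Å for C4-C6 is exactly the calculated value and counts as a hit. At the contact of oxygen and carbon it has O2-C8 at 2.60 Å. On that distance, the forecast of 2.50 Å for O2-C8 is 0.10 Å shorter than the calculated value and counts as a hit. For scale, the ring at the end of the path has C4-C6 at 1.43 Å at the product end of the path and O2-C8 at 1.34 Å.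

By bond order is meant the Wiberg bond order in the IAO basis, by charge the IAO charge, at B3LYP-D3(BJ)/def2-SVP. In those terms the saddle point has a bond order of 0.27 for C4-C6 at the transition state and a bond order of 0.13 for O2-C8. Within the partners the same structure has a bond order of 1.38 for N3-O2, a bond order of 2.09 for C4-N3 and a bond order of 2.48 for C6-C8. Set against the whole path, C4-C6 stands at 22% of its change in bond order, and O2-C8 stands at 12% of its change in bond order. The two forming bonds have made 17% of their change in bond order on average. The blind forecast that the transition state would be early holds: the saddle point is early.

Last comes the energy. The setting, unless another is named: electronic energy with zero-point energy, ωB97M-V/def2-TZVP//B3LYP-D3(BJ)/def2-SVP, the gas phase, with a barrier measured from the complex of the two partners. From one minimum to the other the calculation has a reaction energy of -85.0 kcal/mol in electronic energy with zero-point energy between the minima at the two ends of the path at ωB97M-V/def2-TZVP//B3LYP-D3(BJ)/def2-SVP in the gas phase. For the climb, the barrier in electronic energy with zero-point energy above the complex of the two partners in the gas phase, always with the saddle point and the minima on both sides as optimised at B3LYP-D3(BJ)/def2-SVP, comes to 15.1 kcal/mol at B3LYP-D3(BJ)/def2-SVP, 13.3 kcal/mol at B3LYP-D3(BJ)/6-31G(d), 15.3 kcal/mol at PBE0-D3(BJ)/def2-SVP, 18.9 kcal/mol at ωB97X-D/6-311+G(d,p) and 18.3 kcal/mol at ωB97M-V/def2-TZVP. The blind forecast of 11.0 kcal/mol for the barrier in electronic energy with zero-point energy above the complex of the two partners at ωB97M-V/def2-TZVP//B3LYP-D3(BJ)/def2-SVP in the gas phase lies 7.3 kcal/mol under the calculated value.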